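Here is what stands on the board: `O=C1CC[N+:7](=[CH2:6])[N-:9]1.CN(C)C(=O)C[C:8]#[CH:1]>>CN(C)C(=O)C[C:8]1=[CH:1][N:9]2C(=O)CC[N:7]2[CH2:6]1`. Let us read the left side. N9 carries the formal negative charge and sits next to the ring carbonyl. N7 carries the formal positive charge and holds the methylene end C6 by a double bond. N7 and N9 are neighbours in a five-membered ring. Also on the left we have a terminal alkyne: C1 bears a hydrogen and C8 bears a methylene, and that methylene carries the dimethylamide group. Two bonds form, C6-C8 and N9-C1. C6-N7 drops to a single bond, and C8-C1 is triple on the left and double on the right. The product as drawn holds two five-membered rings that share the bond between the two nitrogens.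

The step drawn here, read from left to right, is a 1,3-dipolar cycloaddition of an azomethine imine to an alkyne.

How high should the climb be? The forecaster judged the dipole stabilised by the ring carbonyl and expected no exceptional reactivity from it. It reasoned that the methylene would insulate the amide from the triple bond, and it expected a moderate orbital gap. The forecaster thought that joining C6 to the substituted carbon C8 would cost the transition state some energy. A barrier above that of a strongly activated partner would then be expected. For the overall change, the forecaster reasoned that two pi bonds would be traded for two new sigma bonds and that the charge separation of the dipole would be extinguished. It expected the fused product rings to cost the step little.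

Now we need an energy, and here the level is ωB97M-V/def2-TZVP//B3LYP-D3(BJ)/def2-SVP in the gas phase, energies are told in electronic energy and a barrier is measured from the separated molecules, save where something else is named. The calculation finds a barrier that comes to 8.1 kcal/mol in electronic energy above the separated molecules at ωB97M-V/def2-TZVP//B3LYP-D3(BJ)/def2-SVP in the gas phase. The blind forecast of 19.0 kcal/mol for the barrier in electronic energy above the separated molecules at ωB97M-V/def2-TZVP//B3LYP-D3(BJ)/def2-SVP in the gas phase proved 10.9 kcal/mol too high.

We go through the kinds of energy in turn. Next on the board stands a barrier that comes to 9.7 kcal/mol in electronic energy with zero-point energy above the separated molecules at ωB97M-V/def2-TZVP//B3LYP-D3(BJ)/def2-SVP in the gas phase. The enthalpy of activation is the difference in heat content between the saddle point and the starting point, with vibrational and thermal energy included. For that quantity we write down a barrier that comes to 9.1 kcal/mol in enthalpy above the separated molecules at ωB97M-V/def2-TZVP//B3LYP-D3(BJ)/def2-SVP in the gas phase. Going on to free energy, we have a barrier that comes to 23.2 kcal/mol in free energy (harmonic, 1 atm) above the separated molecules at ωB97M-V/def2-TZVP//B3LYP-D3(BJ)/def2-SVP in the gas phase. The low modes get their own treatment in a barrier that comes to 23.7 kcal/mol in free energy (low modes after Grimme, 1 atm) above the separated molecules at ωB97M-V/def2-TZVP//B3LYP-D3(BJ)/def2-SVP in the gas phase. A change of standard state brings a barrier that comes to 21.3 kcal/mol in free energy (harmonic, 1 M) above the separated molecules at ωB97M-V/def2-TZVP//B3LYP-D3(BJ)/def2-SVP in the gas phase. Both changes at once bring a barrier that comes to 21.8 kcal/mol in free energy (low modes after Grimme, 1 M) above the separated molecules at ωB97M-V/def2-TZVP//B3LYP-D3(BJ)/def2-SVP in the gas phase.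

Where does the count start? We can move the zero to the complex that the two partners form. From there we read a barrier that comes to 19.2 kcal/mol in electronic energy above the complex of the two partners at ωB97M-V/def2-TZVP//B3LYP-D3(BJ)/def2-SVP in the gas phase. The free-energy counterpart is a barrier that comes to 22.3 kcal/mol in free energy (harmonic, 1 atm) above the complex of the two partners at ωB97M-V/def2-TZVP//B3LYP-D3(BJ)/def2-SVP in the gas phase.

Where does the step lead? The path ends with a reaction energy of -48.7 kcal/mol in electronic energy between the minima at the two ends of the path at ωB97M-V/def2-TZVP//B3LYP-D3(BJ)/def2-SVP in the gas phase. The step also shows a reaction energy of -49.0 kcal/mol in electronic energy between the minima at the two ends of the path at B3LYP-D3(BJ)/def2-SVP in the gas phase. The calculation has a reaction energy of -59.7 kcal/mol in electronic energy between the separate, relaxed molecules of the two sides at ωB97M-V/def2-TZVP//B3LYP-D3(BJ)/def2-SVP in the gas phase. The blind forecast of -52.0 kcal/mol for the reaction energy in electronic energy between the separate, relaxed molecules of the two sides at ωB97M-V/def2-TZVP//B3LYP-D3(BJ)/def2-SVP in the gas phase proved 7.7 kcal/mol too high.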